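`CC/[CH:4]=[N+:1](/C)[O-:6].N#CC[C:9]#[CH:7]>>CC[C@H:4]1[N:1](C)[O:6][CH:7]=[C:9]1CC#N`

`C=C/[CH:4]=[N+:1](/C)[O-:6].N#CC[C:9]#[CH:7]>>C=C[C@H:4]1[N:1](C)[O:6][CH:7]=[C:9]1CC#N`

One class holds both reactions shown: taken from left to right as drawn, either one is a 1,3-dipolar cycloaddition of a nitrone to an alkyne.

The ethyl member and the vinyl member share one left-hand partner, the terminal alkyne with its triple bond C9-C7, a hydrogen on C7 and a cyanomethyl group on C9. They also share the nitrone unit of the other left-hand partner: C4 is doubly bonded to N1, N1 carries a methyl group and a formal positive charge, and O6, singly bonded to N1, carries a formal negative charge. On the right-hand side of each reaction stands one molecule, a ring of five atoms running C4, N1, O6, C7, C9 and back to C4, with no formal charges. The changes of bonds are the same in both reactions. Two bonds are new: C4-C9 forms and O6-C7 forms. C4-N1 drops to a single bond, and C9-C7, triple on the left-hand side, is a double bond on the right-hand side. No link between two atoms is gone outright. The one changed group is the substituent on C4: an ethyl group in the ethyl member, a vinyl group in the vinyl member. On the left-hand side it stands on C4, itself an atom whose bonds change, at the carbon end of the double bond to N1; on the right-hand side it stands on the same atom, a ring carbon bonded to N1 and C9.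

Two reaction energies within 1.0 kcal/mol of each other are too close to call; otherwise the more negative one is named as the lower; the same structures, those optimised at B3LYP-D3(BJ)/def2-SVP, are used at both levels; neither the kind of energy nor the medium changes: each number is an electronic reaction energy in the gas phase; right-hand side less left-hand side, taken between the separate, relaxed molecules of the two sides: that is either member's reaction energy. Taken at B3LYP-D3(BJ)/def2-SVP, the reaction energy is -51.8 kcal/mol in the ethyl member's case and -46.2 kcal/mol in the vinyl member's; the two differ by 5.6 kcal/mol, with the ethyl member the lower. For the reaction energy at ωB97M-V/def2-TZVP the calculation returns -51.9 kcal/mol for the ethyl member and -48.5 kcal/mol for the vinyl member: the ethyl member is lower in reaction energy by 3.4 kcal/mol. The vinyl member's reaction energy less the ethyl member's equals the energy of an exchange on paper, in which the vinyl member's reaction runs forwards and the ethyl member's backwards. Between B3LYP-D3(BJ)/def2-SVP and ωB97M-V/def2-TZVP the shifts in reaction energy are -0.1 kcal/mol for the ethyl member, -2.3 kcal/mol for the vinyl member; the difference was +5.6 kcal/mol and becomes +3.4 kcal/mol: a change of 2.2 kcal/mol. The count for this class covers 293 pairs built from 297 reactions: the median sizes are 0.9 kcal/mol for the shift of a reaction energy and 0.7 kcal/mol for the change of a difference; in eight pairs out of ten the change stays at 1.9 kcal/mol or less; ranking is possible at B3LYP-D3(BJ)/def2-SVP for 188 pairs: at ωB97M-V/def2-TZVP the ranking comes out the same in 174, opposite in none, too close to call in 14; this pair is part of that count. For a pair of the class that was not counted, no correction is applied: the difference at B3LYP-D3(BJ)/def2-SVP is taken over at ωB97M-V/def2-TZVP, and eight times out of ten that misses by 1.9 kcal/mol or less; of the 188 ranked pairs the ranking survives in 174; for a single reaction energy the median shift is 0.9 kcal/mol, above the difference's 0.7 kcal/mol yet under two times that; the accuracy of either level is not what these counts test. In this pair the difference changes by 2.2 kcal/mol, outside the rule's 1.9 kcal/mol; the ethyl member stays the lower member, at B3LYP-D3(BJ)/def2-SVP and at ωB97M-V/def2-TZVP.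

How often such an estimate holds was counted on some computed cases of the class; for further cases it may hold less often.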